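Let us put the step on the board: `[c:8]1([n:3][n:7][c:9](C)[n:10][n:2]1)-c1ccc(C(NCc2c(nn(c2)O)Cc2ccccc2)=O)cc1.[CH:6](=[CH2:1])OC>>CO[C@H:6]1[CH2:1][C@@:8]2([N:3]=[N:7][C@@:9]1(C)[N:10]=[N:2]2)c1ccc(cc1)C(NCc1cn(O)nc1Cc1ccccc1)=O`. The forecaster thought at once that the ring of the substrate would take up the alkene through C8 and C9 in one uneven event. The forecaster had the drawings, the changing bonds, the method and what was asked, but no number.

The drawing shows a cycloaddition of an alkene to a tetrazine, as far as the bicycle that still holds nitrogen.

Let us read the drawing before we go on. C8 carries the aryl ring, C9 carries the methyl group, and the methoxy group sits on C6. Two bonds form, C8-C1 and C9-C6. C1-C6 falls to a single bond. N10-N2 and N3-N7 rise to double bonds in the product, where N2-C8, C8-N3, C9-N10 and C9-N7 are drawn as single bonds.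

Now we follow the forecaster's argument on the two new bonds. The forecaster reasoned that the methoxy group would push electron density onto C1 and make it the nucleophilic end of the alkene. The forecaster argued that positive charge on C6 would gain help from the oxygen lone pair, so C6 should have less need to bond early. It reasoned that the methyl group on C9 would donate slightly and delay C9-C6 further. The forecaster judged that the amide at the para position of the aryl ring would make C8 the more electrophilic ring carbon, but this gets the usual rule backwards: a conjugated acceptor favours nucleophilic attack at the far carbon, here C9. The forecaster concluded that the two forming bonds would differ clearly in length at the transition state, with C8-C1 the shorter.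

The forecaster then turned to the height of the step. The forecaster reasoned that these partners should react readily when counted from separated molecules. It argued that the large substrate would bind the ether through stacking and dispersion contact, and that this contact would stabilise the reference by several units of energy. The forecaster expected part of that contact to be lost at the saddle point. It reasoned that the polarised transition state would find no extra stabilisation in the gas phase. The forecaster concluded that these points should combine into one figure for the barrier.

Now we turn to the calculation.

Energies and geometries were computed with a neural network potential, OrbMol v2. The potential imitates ωB97M-V with def2-TZVPD. A small network taught on like steps at the potential's target DFT level corrected geometries and energies alike. Throughout, the measure is gas-phase electronic energy, from the partners' complex.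

We begin with the geometry of the saddle point. The computed structure has a C8-C1 distance of 2.00 Å in the transition state. The forecast of 2.05 Å for C8-C1 lay 0.05 Å too long. We write the second new bond beside it, with C9-C6 at 2.21 Å at the saddle. The guess of 2.50 Å for C9-C6 was 0.29 Å too long. For comparison we add C8-C1 at 1.55 Å at the path's product end and C9-C6 at 1.56 Å at the path's product end.

Next we ask how far each bond has changed. Here bond orders (Wiberg) and charges stem from GFN2-xTB. The saddle point shows C8-C1 with a bond order of 0.41 at the transition state and C9-C6 with a bond order of 0.25. The alkene bond appears as C1-C6 with a bond order of 1.43. Between the nitrogens of the ring we find N10-N2 with a bond order of 1.54 and N3-N7 with a bond order of 1.56. Around C8 the picture holds N2-C8 with a bond order of 1.18 and C8-N3 with a bond order of 1.17. Around C9 it holds C9-N10 with a bond order of 1.24 and C9-N7 with a bond order of 1.24.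

Energies come last on our board. This step carries a -10.4 kcal/mol reaction energy between the path's two minima. For the height of the step, the calculation reports a barrier of 21.8 kcal/mol. The blind forecast of 17.0 kcal/mol for the barrier turned out 4.8 kcal/mol too low. The barrier counts from one arrangement and conformer of the partners, and a lower one may exist.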